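Which bonds have to be made and broken in `C[C:9](=[O:4])/[C:2](N)=[C:8](\C)O>>C[C:9]1=[C:2](N)[C@:8](C)(O)[O:4]1`, and how far does the barrier of this step move from one kind of calculation to the other?

Sorted by what happens to the bonds, this step stands with steps that start from one molecule, from a public data set, recomputed alike, in which likewise a carbon-oxygen bond forms, a carbon-carbon single bond becomes a double bond, a carbon-carbon double bond becomes a single bond and a carbon-oxygen double bond becomes a single bond. The sorting looks at the changing bonds and at which of them share an atom, at nothing beyond in the molecule; the members hold up to 9 non-hydrogen atoms.

Let us take the bonds by their labels. One bond has to be made: C8-O4, which joins the carbon bearing the hydroxyl group to the carbonyl oxygen. None has to be broken outright. Three bonds change their order instead: C2-C8 drops to a single bond, C2-C9 rises to a double bond, and C9-O4 drops to a single bond.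

Now look at what sits on these atoms in the open-chain reactant. C2 bears an amino group and is double-bonded to C8, and C8 bears a methyl group and a hydroxyl group. C2 also carries C9, the carbonyl carbon of an acetyl group, which bears a methyl group and is double-bonded to O4.

At the saddle point, the reacting atoms form a ring of four atoms.

The product is new in its four-membered ring of three carbons and one oxygen, closed by C8-O4. C8 now bears methyl, hydroxyl and the ring oxygen, and it is drawn as a stereocentre. C9 now bears O4 through a single bond and is double-bonded to C2.

Both barriers are electronic energies in the gas phase, counted from the minimum at the reactant end of the path, on geometries from B3LYP-D3(BJ)/def2-SVP. This step's barrier reads 44.8 kcal/mol at M06-2X/def2-TZVP and 41.6 kcal/mol at ωB97M-V/def2-TZVP, a move by -3.2 kcal/mol. The class's own record, 123 steps computed alike: a median move of -2.5 kcal/mol, eight of ten from -3.0 kcal/mol to -2.0 kcal/mol: this step lies under the lower end of that span. In eight of ten or more of these steps the class's median, added to the barrier at M06-2X/def2-TZVP, gave the barrier at ωB97M-V/def2-TZVP to within 0.5 kcal/mol: on a next step of the class computed alike allow for that much. If nothing is added, this step's barrier at M06-2X/def2-TZVP is 3.2 kcal/mol off the one at ωB97M-V/def2-TZVP; once the median is added the distance is 0.7 kcal/mol (the sum: 42.3 kcal/mol): outside the allowance. The 123 steps counted include this step.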